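`Clc1ccc([C:6]#[N+:9][S-:1])cc1.CS[CH:2]=[CH2:3]`

Take from the drawing what it shows and nothing beyond that. In the first reactant, C6 carries a chlorophenyl ring and is drawn with a triple bond to N9. N9 bears a positive formal charge and is joined to S1, which bears a negative one. In the other reactant, C2 carries a sulfur with a methyl group on it, and C3 is a methylene end, doubly bonded to C2. That sulfur has no label of its own; S1 is the other sulfur. The step as drawn is `Clc1ccc([C:6]#[N+:9][S-:1])cc1.CS[CH:2]=[CH2:3]>>CS[C@@H:2]1[C:6](c2ccc(Cl)cc2)=[N:9][S:1][CH2:3]1`.

The labels on the two sides say which atoms meet. Two bonds form, C6-C2 and S1-C3. C2-C3 drops to a single bond. C6-N9 is drawn triple on the left and double on the right. The product as drawn holds a five-membered ring with one sulfur and one nitrogen in it, and its atoms read C2, C6, N9, S1, C3 and back to C2. The chlorophenyl ring and the methyl-bearing sulfur stay where they are drawn, outside the list of bonds that change.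

The step drawn here, read from left to right, is a 1,3-dipolar cycloaddition of a nitrile sulfide to an alkene.

A drawing holds no energies and no distances, so those have to come from the calculation. For all that comes next, barriers are counted from the complex of the two partners; unless something else is named they are given in electronic energy, in the gas phase, at B3LYP-D3(BJ)/def2-SVP. Bond orders are Wiberg bond orders in the IAO basis and charges are IAO charges.

Take C6 and C2, then S1 and C3. How far apart do they stand near the start of the stretch? At 2% of the stretch of the path in which the bonds change the electronic energy at B3LYP-D3(BJ)/def2-SVP in the gas phase is 9.0 kcal/mol above the complex of the two partners, with C6-C2 at 2.75 Å (bond order 0.04), S1-C3 at 3.01 Å (0.07).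

Where, then, does the transition state lie? The transition state lies at 42% of the stretch of the path in which the bonds change, and judged by how far the bond changes have come, the transition state is early.

How high does it stand? The calculation finds a barrier of 15.3 kcal/mol in electronic energy above the complex of the two partners at B3LYP-D3(BJ)/def2-SVP in the gas phase. Beside it stands a barrier of 18.0 kcal/mol in electronic energy above the complex of the two partners at ωB97M-V/def2-TZVP//B3LYP-D3(BJ)/def2-SVP in the gas phase.

Does one of the two new bonds run ahead of the other at that point? At the transition state, S1-C3 and C6-C2 are about equally far along.

And over the whole stretch, where does each bond reach the middle of its change? C6-C2 reaches half of its change at 55% of the stretch of the path in which the bonds change, and S1-C3 reaches half of its change at 55% of that stretch.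

How many stages does the path take? The path runs in one stage.

Now the same two bonds at the far side of the stretch: what do C6-C2 and S1-C3 look like there? At 97% of the stretch of the path in which the bonds change the electronic energy at B3LYP-D3(BJ)/def2-SVP in the gas phase is 21.9 kcal/mol below the complex of the two partners, with C6-C2 at 1.61 Å (bond order 0.94), S1-C3 at 2.10 Å (0.89). At 97% of that stretch the path is not yet at its end: the energy there lies 13.2 kcal/mol above the minimum at the product end of the path. The calculation gives a reaction energy in electronic energy between the minima at the two ends of the path at B3LYP-D3(BJ)/def2-SVP in the gas phase that comes to -35.1 kcal/mol. On the same geometries the more reliable ωB97M-V/def2-TZVP gives this step a reaction energy of -44.1 kcal/mol.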